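Reading the labels in `C[N+:5](=[CH2:8])[N-:7]C(=O)C(F)(F)F.[CH:9]#[CH:6]>>C[N:5]1[CH2:8][CH:9]=[CH:6][N:7]1C(=O)C(F)(F)F`, the bonds to make are C8-C9 and N7-C6, and no bond breaks outright as drawn. The step drawn here, read from left to right, is a 1,3-dipolar cycloaddition of an azomethine imine to an alkyne.

Left side, first molecule: `[CH2:8]=[N+:5](C)[N-:7]C(=O)C(F)(F)F`. Its two reacting ends are C8 and N7, with N5 between them. C8 is a methylene end, double-bonded to N5. N5 carries the formal plus charge and a methyl group. N7 carries the formal minus charge and a trifluoroacetyl group: its carbonyl carbon is the one attached to N7, and the trifluoromethyl group stands on that carbonyl carbon.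

Left side, second molecule: `[CH:9]#[CH:6]`, plain acetylene, with C9 triple-bonded to C6 and one hydrogen on each carbon. The two carbons are alike as drawn, and the labels alone tell them apart.

Right side: `C[N:5]1[CH2:8][CH:9]=[CH:6][N:7]1C(=O)C(F)(F)F`, one neutral molecule with a five-membered ring, running N5, C8, C9, C6, N7. The new bond C8-C9 joins the methylene carbon to one acetylene carbon. The new bond N7-C6 joins the acylated nitrogen to the other. C8-N5 drops to a single bond. C9-C6 is triple on the left and double on the right, the one carbon-carbon double bond of the ring. Both formal charges are gone on the right.

A single level serves throughout, B3LYP-D3(BJ)/def2-SVP in the gas phase, for geometries and harmonic frequencies too; throughout this class two molecules become one; for both reaction energies the reactant side's energy is taken off the product side's: a difference between the separate, relaxed molecules of the two sides; free energies are for ideal gases at 298.15 K, each species at 1 atm. The correction of this step is +17.0 kcal/mol: its reaction energy is -62.8 kcal/mol in electronic energy and -45.8 kcal/mol in free energy. Two molecules end as one, so free motion has turned into vibration: the entropy term alone comes to +13.6 kcal/mol; the remaining +3.4 kcal/mol of the correction comes from zero-point energy and thermal enthalpy. Across all classes, over 22,021 computed steps in which two molecules become one (none larger than 28 non-hydrogen atoms), the corrections centre on a median of +18.1 kcal/mol, with four in five between +16.1 kcal/mol and +19.7 kcal/mol; so a step of no known class is estimated by its electronic reaction energy plus 18.1 kcal/mol, with 2.0 kcal/mol as the margin. That count is mostly of cycloadditions, though, and a whole class of any kind can lie outside its margin, often at about 15 kcal/mol. Among 137 counted steps of this class the median correction is +18.1 kcal/mol; +16.6 kcal/mol to +19.4 kcal/mol holds four in five; the step told here stands inside that range. For a further step of the class: add 18.1 kcal/mol to its electronic reaction energy to obtain the one in free energy; margin 1.5 kcal/mol (how far that range reaches from its median); it is the correction's spread that the margin measures: how accurate the reaction energy is at this level is another matter. On this step, by the count of molecules alone, -62.8 kcal/mol plus 18.1 kcal/mol gives -44.7 kcal/mol, 1.1 kcal/mol from the computed -45.8 kcal/mol: inside the count's margin of 2.0 kcal/mol. The class's rule on this step: -62.8 kcal/mol plus 18.1 kcal/mol gives -44.7 kcal/mol, 1.1 kcal/mol from the computed -45.8 kcal/mol, inside the class's margin of 1.5 kcal/mol; here the two rules come equally near.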